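We begin with the bonds, reading them off the drawing: `[N-:1]=[N+:3]=[O:8].CCC[CH:2]=[CH2:9]>>CCC[C@@H:2]1[O:8][N:3]=[N:1][CH2:9]1`. O8-C2 forms, N1-C9 forms, and C2-C9 drops to a single bond, as does O8-N3 on the other partner. On the left we have a three-atom chain with N3 in the middle, N1 and O8 at its ends, and formal charges on N1 and N3. Beside it stands an alkene with a propyl chain on C2 and a methylene end at C9. Joining end to end closes a ring of five atoms: C2, O8, N3, N1, C9. The formal charges are gone in the product.

As drawn, from left to right, this step is a 1,3-dipolar cycloaddition of nitrous oxide to an alkene.

Now the questions for the whiteboard. How high is the saddle point between these two ends of the path? Which energy do we mean when we say high, and from which zero do we measure it? One saddle point can carry several numbers, so we take them one at a time.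

We need a home base. What follows is electronic energy at ωB97M-V/def2-TZVP on geometries from B3LYP-D3(BJ)/def2-SVP in the gas phase, with each barrier counted from the separated molecules, wherever nothing else is named. The step carries a 27.8 kcal/mol barrier above the separated molecules, in electronic energy at ωB97M-V/def2-TZVP//B3LYP-D3(BJ)/def2-SVP in the gas phase.

From here we walk along the kinds of energy, keeping the same zero. Zero-point energy is the next term on the board, and with it we write a 29.0 kcal/mol barrier above the separated molecules, in electronic energy with zero-point energy at ωB97M-V/def2-TZVP//B3LYP-D3(BJ)/def2-SVP in the gas phase. Moving on to enthalpy, we have a 28.1 kcal/mol barrier above the separated molecules, in enthalpy at ωB97M-V/def2-TZVP//B3LYP-D3(BJ)/def2-SVP in the gas phase. Free energy comes next, and here the calculation arrives at a 39.8 kcal/mol barrier above the separated molecules, in free energy (harmonic, 1 atm) at ωB97M-V/def2-TZVP//B3LYP-D3(BJ)/def2-SVP in the gas phase. Now we swap the treatment of the low modes, and the entry becomes a 40.1 kcal/mol barrier above the separated molecules, in free energy (low modes after Grimme, 1 atm) at ωB97M-V/def2-TZVP//B3LYP-D3(BJ)/def2-SVP in the gas phase.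

A standard state is the reference concentration to which a free energy refers, and for dissolved molecules that reference is a unit molar concentration in place of a gas pressure.

Changing the reference gives a 37.9 kcal/mol barrier above the separated molecules, in free energy (harmonic, 1 M) at ωB97M-V/def2-TZVP//B3LYP-D3(BJ)/def2-SVP in the gas phase. The low-mode variant of it stands at a 38.2 kcal/mol barrier above the separated molecules, in free energy (low modes after Grimme, 1 M) at ωB97M-V/def2-TZVP//B3LYP-D3(BJ)/def2-SVP in the gas phase.

Now the other axis on the board. From where do we count? Taking the complex of the two partners as the start, the saddle point carries a 30.2 kcal/mol barrier above the complex of the two partners, in electronic energy at ωB97M-V/def2-TZVP//B3LYP-D3(BJ)/def2-SVP in the gas phase. The same start in free energy carries a 34.6 kcal/mol barrier above the complex of the two partners, in free energy (harmonic, 1 M) at ωB97M-V/def2-TZVP//B3LYP-D3(BJ)/def2-SVP in the gas phase.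

How far apart do the two zeros lie? Counted from the complex of the two partners the barrier in electronic energy at B3LYP-D3(BJ)/def2-SVP in the gas phase is 3.5 kcal/mol higher than counted from the separated molecules. One caution: in a basis of this size each partner borrows the other's basis functions once the two are close, which lowers the complex and the transition state by a few kcal/mol against the separated molecules (basis-set superposition).

Where does the step lead? The path shows a -10.1 kcal/mol reaction energy between the minima at the two ends of the path, in electronic energy at ωB97M-V/def2-TZVP//B3LYP-D3(BJ)/def2-SVP in the gas phase. The path also shows a -4.8 kcal/mol reaction energy between the minima at the two ends of the path, in electronic energy at B3LYP-D3(BJ)/def2-SVP in the gas phase.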